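A: Read the groups off `C[C:1](=[O:9])[N:3](C)[SiH2:8]CC#N>>C/[C:1]([O:9][SiH2:8]CC#N)=[N:3]\C`: on the left, C1 carries a methyl group and a double bond to O9, and it is joined to N3. N3 carries a second methyl group and Si8.

B: And Si8 itself?

A: Si8 carries two hydrogens and a methylene group, and that methylene group bears the cyano group. The left side is an amide with silicon on its nitrogen.

B: What is joined to what on the right side?

A: There Si8 sits on O9, and O9 is singly bonded to C1. C1 is doubly bonded to N3, and N3 keeps its methyl group. The right side is an imidate with silicon on its oxygen.

B: Which atoms take part, then?

A: N3 and O9 are both joined to C1, so Si8 passes from one end of that three-atom unit to the other.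

B: How many bonds have to change?

A: Four: one forms, one breaks and two change order, and all four lie among the same four atoms.

B: Does anything change at the cyano group or at the methylene group next to Si8?

A: Those stay as drawn on both sides, and so do the two methyl groups and the two hydrogens on Si8.

B: Any charged atoms in the drawing?

A: Neither side shows a formal charge, and both sides hold the same atoms, so the product is an isomer of the reactant.

B: Each number in a solvent rests on single points at the gas-phase geometries, in electronic energy at B3LYP-D3(BJ)/def2-SVP, and is set against the gas phase; the barrier is counted from the minimum at the reactant end of the path; up to 0.5 kcal/mol counts as about the same.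

A: In the calculation, the migration of Si8 has a barrier of 12.2 kcal/mol in the gas phase.

B: With the conductor-like model, acetonitrile raises the barrier by 1.2 kcal/mol; toluene raises it by 0.7 kcal/mol.

A: With SMD, acetonitrile raises the barrier by 0.7 kcal/mol; toluene raises it by 0.4 kcal/mol: the second counts as about the same as in the gas phase.

B: The conductor-like model and SMD lie within 0.5 kcal/mol of each other in the barrier, for each solvent.

A: The charges are IAO charges.

B: The labelled atoms are C1, the carbon of the amide group, N3, its nitrogen, O9, its oxygen, and Si8, the silicon: Si8-O9 forms, Si8-N3 breaks, N3-C1 rises to a double bond and C1-O9 drops to a single bond.

A: At the transition state the labelled atoms bear about as much charge, signs aside, as at the reactant end of the path.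

B: Of every 100 steps computed alike whose labelled atoms bear about as much charge, signs aside, at the transition state, acetonitrile in the conductor-like model lowers the barrier in 48, leaves it about the same in 35 and raises it in 17: this step is one of the 17 with the higher barrier; in SMD acetonitrile raises this step's barrier.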